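`Cl[C:8]1=[CH:3][CH:6]=[CH:4]C1.N#C[C:9]#[C:7]C#N>>N#C[C:9]1=[C:7](C#N)[C@@H:4]2C[C@@:8]1(Cl)[CH:3]=[CH:6]2`

`C[C:8]1=[CH:3][CH:6]=[CH:4]C1.N#C[C:9]#[C:7]C#N>>C[C@@:8]12C[C@@H:4]([CH:6]=[CH:3]1)[C:7](C#N)=[C:9]2C#N`

Read from left to right, both reactions drawn here are of one class: each is a Diels-Alder reaction with an alkyne as the dienophile.

What stays the same in the chloro member and the methyl member: the alkyne, with its C9-C7 triple bond and one cyano group on each of those two carbons, and the five-membered ring of the other molecule, a cyclopentadiene. That ring has double bonds at C8-C3 and C6-C4, a single bond at C3-C6, and an unlabelled methylene carbon linking C4 to C8. The diene ends are C8 and C4. Two bonds form: C8-C9 and C4-C7. Nothing is drawn as breaking. Within the diene, C8-C3 drops to a single bond, C6-C4 drops to a single bond, and C3-C6 rises to a double bond. C9-C7 drops from a triple to a double bond. The one group that changes is the one on C8: chlorine in the chloro member, methyl in the methyl member. It sits directly on a reacting atom, one of the two diene ends that take a new bond. Each product has a norbornadiene skeleton: a six-membered ring of C8, C9, C7, C4, C6 and C3, bridged across C8 and C4 by the methylene carbon. C8 and C4 are the bridgeheads, and C9 and C7 each still carry their cyano group.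

No structure is optimised anew for the other kind of energy: geometries and harmonic frequencies are those of B3LYP-D3(BJ)/def2-SVP; the barriers are given at B3LYP-D3(BJ)/def2-SVP, in the gas phase, all of them; at 1.0 kcal/mol or less a gap counts as too close to call; the two barriers have the same kind of zero: the separated molecules; 298.15 K and 1 atm, ideal gas, are the conditions of the free energies; from two separated molecules a barrier in free energy also counts the free motion that is lost when the two move as one at the saddle point, which the electronic energy leaves out.

In electronic energy the barrier is 7.2 kcal/mol for the chloro member and 4.4 kcal/mol for the methyl member; the gap is 2.8 kcal/mol, and the lower barrier is the methyl member's.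

The chloro member's barrier stands at 19.4 kcal/mol and the methyl member's at 16.6 kcal/mol in free energy; between the two lies a gap of 2.8 kcal/mol, the methyl member being the lower.

Going from electronic energy to free energy, the barrier of the chloro member moves by +12.2 kcal/mol, that of the methyl member by +12.2 kcal/mol; the gap, the methyl member's barrier less the chloro member's, stays at -2.8 kcal/mol: unchanged to the tenth.

Over 67 counted pairs, made of 89 reactions of this class, 12.2 kcal/mol is the median size of a barrier's move and 0.3 kcal/mol that of a gap's; eight of ten gaps move by 0.7 kcal/mol or less; of the 44 pairs whose gap is called in electronic energy, the order in free energy is the same in 41, the reverse in none and too close to call in 3; this pair is one of those counted.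

With a further pair of the class in view, take the gap in electronic energy as the estimate of the gap in free energy, usually to within 0.7 kcal/mol; a barrier by itself moves by 12.2 kcal/mol in the median, at least twice as far as a gap (0.3 kcal/mol); these numbers are on the change of the kind of energy alone, not on how true the harmonic treatment is.

The gap of this pair moves by 0.0 kcal/mol, which lies within the 0.7 kcal/mol that covers eight cases of ten; the pair's order holds: the methyl member has the lower barrier in electronic energy and in free energy.

How often such an estimate holds was counted on some computed cases of the class; for further cases it may hold less often.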